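This case begins with a forecaster who saw the structures and the bonds that change, and who saw no number of the calculation. No energy, length or bond order was in view. The reaction as drawn is `[H]/N=[C:3](/CC(=C)[C:2](=O)[CH3:1])[NH2:9]>>[H]/N=[C:3](/CC(=C)[C:2](=O)[NH2:9])[CH3:1]`.

In the reactant, the methyl carbon C1 stands on the ketone carbon C2, and the amino nitrogen N9 stands on the amidine carbon C3. In the product the two groups have changed places, with C1 on C3 and N9 on C2, so C2 carries an amide group and C3 a ketimine. C1-C3 and C2-N9 form; C1-C2 and C3-N9 break. C2 and C3 are joined through a methylene carbon and an alkene carbon, and at the transition state the reacting atoms C1, C2, N9 and C3 form a ring of four atoms.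

The forecaster reasoned that the methyl group would migrate poorly because its carbon would have to become roughly pentacoordinate while bridging. It reasoned that C2 and C3 would both pass through tetrahedral-like arrangements with their pi systems disrupted. The forecaster judged that the barrier would come from a tight four-centre ring in which C1-C2 would break and C1-C3 would form. All four bonds were expected to be partial at the saddle point, and that point should stand near the middle of the path. The forecaster expected the breaking C1-C2 bond to be long because carbon-carbon bonds in bridging methyl transition states would be long. It expected the forming C2-N9 bond to be the shorter of the two because nitrogen would bond more readily to the electrophilic carbonyl carbon.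

Turning to the calculation, energies are given in electronic energy at ωB97M-V/def2-TZVP//B3LYP-D3(BJ)/def2-SVP in the gas phase, unless something else is named, and a barrier is counted from the minimum at the reactant end of the path. The calculation finds a barrier in electronic energy above the minimum at the reactant end of the path at ωB97M-V/def2-TZVP//B3LYP-D3(BJ)/def2-SVP in the gas phase that comes to 83.1 kcal/mol. The blind forecast of 70.0 kcal/mol for the barrier in electronic energy above the minimum at the reactant end of the path at ωB97M-V/def2-TZVP//B3LYP-D3(BJ)/def2-SVP in the gas phase came out 13.1 kcal/mol too low. The computed step as a whole has a -9.8 kcal/mol reaction energy in electronic energy between the minima at the two ends of the path at ωB97M-V/def2-TZVP//B3LYP-D3(BJ)/def2-SVP in the gas phase.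

The next question is the geometry of the ring, starting from the carbon-carbon bond that breaks. The optimised structures have a C1-C2 distance of 1.51 Å at the reactant end of the path and a C1-C2 distance of 2.44 Å at the transition state. The forecast of 2.05 Å for C1-C2 came out 0.39 Å too short. On the side of the nitrogen, the saddle point has a C2-N9 distance of 1.55 Å. The forecast of 1.85 Å for C2-N9 came out 0.30 Å too long. The other two bonds of the ring come in at a C1-C3 distance of 2.17 Å and a C3-N9 distance of 1.54 Å.

Charges and bond orders describe the same ring in another way. By bond order is meant the Wiberg bond order in the IAO basis, by charge the IAO charge, at B3LYP-D3(BJ)/def2-SVP. For the moving nitrogen, the calculation has a charge of -0.49 e on N9 at the reactant end of the path and a charge of -0.27 e on N9 at the transition state. For the moving carbon, it has a charge of -0.45 e on C1 at the reactant end of the path and a charge of -0.60 e on C1 at the transition state.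

How far has each bond come? Around C1, the saddle point has a C1-C2 bond order of 0.18 and a C1-C3 bond order of 0.36. Around N9, it has a C2-N9 bond order of 0.79 and a C3-N9 bond order of 0.80. C1-C2 stands at 82% of its change in bond order, while C1-C3 stands at 35% of its change in bond order. C2-N9 stands at 64% of its change in bond order, while C3-N9 stands at 32% of its change in bond order. On average the four forming and breaking bonds stand at 53% of their change in bond order. As to the position of the saddle point on the path, the blind forecast that the transition state would be central holds: the saddle point is central.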